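On seeing `[H]/N=[C:1](\C)[CH2:3]/[C:5](N)=[CH:4]\N` beside `[H]/N=[C:1](\C)[CH:4](N)[C:5](N)=[CH2:3]`, the forecaster thought of a group walking along a chain of three carbons. The drawn structures show the frame of that idea. C1, the imine carbon with its methyl group, is bonded to the methylene carbon C3 in the reactant. C3 is attached to C5, which bears an amino group and is drawn with a double bond to C4, itself the bearer of a second amino group. In the product C1 is attached to C4, and the double bond is drawn between C5 and C3. The bond C3-C1 breaks, the bond C1-C4 forms, and the reacting atoms C1, C3, C5 and C4 make up a ring of four atoms at the transition state.

The forecaster reasoned that a shift of this kind in a plain hydrocarbon would be poorly suited to a path in a single event. It argued that the carbon-nitrogen double bond on the migrating carbon could accept electron density from the three-carbon unit. The two amino groups were expected to make that unit a good donor toward C1, which should bring the barrier down relative to an unsubstituted case. The forecaster thought that weak orbital overlap in the small cyclic array would still keep the barrier from being low. Both sides hold one imine and one enamine, so the forecaster expected the two ends of the path to lie close in energy. From that balance and from the symmetric look of the array, the forecaster inferred that the transition state would be central. Both changing bonds to C1 should then be stretched to comparable lengths. The forecaster expected the breaking bond to be slightly the shorter, because C4 was thought to engage C1 from a greater distance.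

The geometry of the saddle point comes first. The optimised structure has C1-C4 at 2.17 Å at the transition state. For this new bond, the forecast of 2.20 Å for C1-C4 came out 0.03 Å too long, which counts as a hit. The bond that opens starts with C3-C1 at 1.52 Å at the reactant end of the path, and the saddle point shows C3-C1 at 2.09 Å at the transition state. The forecast of 2.12 Å for C3-C1 came out 0.03 Å too long, which counts as a hit.

How far each bond has come is a matter of bond orders; by bond order is meant the Wiberg bond order in the IAO basis, by charge the IAO charge, at B3LYP-D3(BJ)/def2-SVP. In these terms C1-C4 has made 32% of its change in bond order at the transition state, while C3-C1 has made 64% of its change in bond order. Across both, the two forming and breaking bonds have made 48% of their change in bond order on average. On the position of the saddle point along the path, the blind forecast that the transition state would be central holds: the transition state is central.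

The height of the saddle point remains. As a convention, barriers are counted from the minimum at the reactant end of the path; unless something else is named they are given in electronic energy, in the gas phase, at ωB97M-V/def2-TZVP//B3LYP-D3(BJ)/def2-SVP. Between the two minima the calculation finds a reaction energy in electronic energy between the minima at the two ends of the path at ωB97M-V/def2-TZVP//B3LYP-D3(BJ)/def2-SVP in the gas phase that comes to -0.4 kcal/mol. The climb itself comes out as a 77.2 kcal/mol barrier in electronic energy above the minimum at the reactant end of the path at ωB97M-V/def2-TZVP//B3LYP-D3(BJ)/def2-SVP in the gas phase. Against that value, the blind forecast of 37.0 kcal/mol for the barrier in electronic energy above the minimum at the reactant end of the path at ωB97M-V/def2-TZVP//B3LYP-D3(BJ)/def2-SVP in the gas phase came out 40.2 kcal/mol too low.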